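For the step `CC(=O)O[C@@H:8]1[C:6](=O)[CH:3]=[C:4]1c1ccccc1>>CC(=O)O/[CH:8]=[C:4](/c1ccccc1)[CH:3]=[C:6]=O`, how far along its path does the saddle point lie, and where does that place it among the steps of its class?

Two atoms that start unbonded are joined nowhere in this step, and the one bond that has to be broken is C6-C8, the single bond between the ring ketone carbon and the ring carbon bearing the acetate oxygen. Three further bonds change their order as drawn: C6-C3 rises to a double bond, C4-C8 rises to a double bond, and C3-C4 drops to a single bond.

As drawn, from left to right, this step is an electrocyclic ring opening of a cyclobutenone to a vinylketene.

The reactant has one four-membered carbocycle, and its ring atoms run C8, C6, C3, C4 and back to C8. C6 is the ketone carbon of this ring and carries the carbonyl oxygen. C3 carries one hydrogen and is doubly bonded to C4. C4 carries a phenyl group, so the ring double bond ends at a carbon with an aryl substituent. C8 is a saturated stereocentre; it carries one hydrogen and the oxygen of an acetate ester. C8 is thus bonded to the ketone carbon C6 on one side and to the phenyl-bearing C4 on the other.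

The product is open-chain, and the phenyl ring is the only ring it has. Its chain runs from the acetate oxygen through C8, C4 and C3 to C6. C6 has become the central carbon of the ketene unit, doubly bonded to C3 on one side and to its oxygen on the other. C8 is now an alkene carbon, doubly bonded to C4, and it bears one hydrogen and the acetate oxygen. C4 links that alkene to the ketene unit through its single bond to C3. Each substituent stays on the atom that carried it in the reactant: the acetate oxygen on C8, the phenyl group on C4 and the hydrogen on C3.

Energies are electronic, at B3LYP-D3(BJ)/def2-SVP in the gas phase, counted from the minimum at the reactant end of the path; how far a bond has come means the share made of its change in Wiberg bond order between the path's two ends. The barrier comes to 33.8 kcal/mol, the reaction energy to -2.0 kcal/mol. The saddle point has C6-C8 at 2.12 Å (bond order 0.40). 59%: so far the breaking bond has come at the saddle point; over 632 steps of the class, computed alike, the median is 59%, and the middle eight tenths run from 56% to 63%: this step lies inside that span. Halved at the median of their reaction energies, -1.5 kcal/mol, these steps show a median of 58% at the saddle points of the half with the lower reaction energies and of 60% in the other half: in this class the bonds have come less far at the saddle points of the steps with the lower reaction energies; this step is of the half with the lower reaction energies. Its class beside two others computed alike, in the order of their median reaction energies; each gives that median and the median of how far the bonds have come at the saddle points: 78 steps of the kind a Diels-Alder reaction with an alkyne as the dienophile: -54.9 kcal/mol, 29%; 251 steps of the kind a [2+2] cycloaddition of two ketenes to a 4-alkylidene beta-lactone (the diketene type): -30.8 kcal/mol, 33%; this step's own class, 632 steps: -1.5 kcal/mol, 59%. On a next step of this step's class allow for 4 points to either side of the class's median: eight of ten or more of its steps lie within that; less far the lower that next step's reaction energy.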